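What happens between these two molecules, and at what cost: `c1(CCC(n2[c:4]([nH:7]c3ccccc23)=[S:6])=O)ccccc1.C[OH:3]>>c1cc(CCC(=O)n2[c:4]([SH:6])[n:7]c3c2cccc3)ccc1.C[OH:3]`?

Begin with the substrate as drawn. C4 sits in a five-membered ring between N7 and a second nitrogen, and it carries S6 as a thiocarbonyl group. N7 carries H7. The second nitrogen bears a carbonyl group whose chain ends in a phenyl ring, and a benzene ring is fused to the five-membered ring. In the methanol, O3 carries H3 and a methyl group.

What happens here is a proton shift from a nitrogen to the sulfur of the thiocarbonyl group beside it, with methanol carrying the proton.

Comparing the two sides, S6-H3 and H7-O3 form, while N7-H7 and H3-O3 break. C4-S6 becomes single, and C4-N7 gains double-bond character.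

What could one foretell from this? The forecaster was given the drawings, the changing bonds, the method and what was asked, and no number. It reasoned that the alcohol would bridge N7 and S6 so that both protons move in one event. The forecaster expected the step to run uphill because a thione form should keep strong carbon-sulfur double-bond character and a sulfur-hydrogen bond should be weak. It reasoned that the transition state should therefore be late and should sit close above the product. The forecaster judged that a relay in the gas phase should get no charge stabilization, and that this should bear on the height of the barrier. The forecaster pictured sulfur as a soft, large acceptor whose bond to hydrogen should be long by nature. It expected that a late transition state should carry H3 well toward S6 and leave H3-O3 strongly stretched.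

Now for the structures themselves. The breaking bonds appear as N7-H7 measuring 1.02 Å at the reactant end of the path and H3-O3 measuring 0.97 Å at the reactant end. The saddle point shows S6-H3 at 1.68 Å and H7-O3 at 1.07 Å and N7-H7 at 1.48 Å and H3-O3 at 1.17 Å. The forming bonds appear as S6-H3 measuring 1.36 Å at the path's end and H7-O3 measuring 0.98 Å at the end of the path.

On the sulfur side, the blind forecast of 1.52 Å for S6-H3 at the saddle point came out 0.16 Å too short. The forecast of 1.32 Å for H3-O3 ended up 0.15 Å too long.

How far has each bond changed at the saddle point? Here Wiberg bond orders were taken from GFN2-xTB. Around H3 the computation yields S6-H3 with a bond order of 0.36 at the transition state and H3-O3 with a bond order of 0.51. Around H7 stand N7-H7 with a bond order of 0.22 and H7-O3 with a bond order of 0.63. The ring carbon contributes C4-N7 with a bond order of 1.46 and C4-S6 with a bond order of 1.22.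

That leaves the energy. The origin of both energies and geometries is OrbMol v2, which is a neural network potential. The potential mimics ωB97M-V with def2-TZVPD. A small network trained on like steps at the potential's target DFT level corrected the electronic energies. For what follows, the scale is gas-phase free energy (Grimme's treatment of low modes, at 298 K and 1 atm), from the two partners' complex. The climb to the saddle point comes out as a 15.1 kcal/mol barrier. On the height of the step, the blind forecast of 17.0 kcal/mol for the barrier proved 1.9 kcal/mol too high. As for the products, the calculation places the step at a 10.4 kcal/mol reaction energy, from one end of the path to the other, with the products still together as one complex. A single conformer and arrangement of the partners was followed, and a lower one is not ruled out. The correction enters the electronic energy only, and the thermal terms are the potential's own.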